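The bonds to be made in `Br[c:1]1o[cH:9][cH:2][cH:7]1.NC(=O)[CH:4]=[CH2:6]>>NC(=O)[C@@H:4]1[C@H:9]2O[C@:1](Br)([CH:7]=[CH:2]2)[CH2:6]1` are C1-C6 and C9-C4. No bond has to be broken outright. As drawn, from left to right, this step is a Diels-Alder reaction. The diene is `Br[c:1]1[cH:7][cH:2][cH:9]o1`, a furan: a five-membered ring of four carbons and one oxygen. Its two reacting ends are the carbons next to the oxygen. C1 bears bromine and C9 bears hydrogen, and the ring runs on from C1 to C7 and from C9 to C2, with C7 and C2 joined to each other. The dienophile is `[CH2:6]=[CH:4]C(N)=O`, acrylamide, a two-carbon alkene with a carbamoyl group and a hydrogen on C4 and a methylene end at C6. C1-C7 drops to a single bond, C2-C9 drops to a single bond, C6-C4 drops to a single bond, and C7-C2 rises to a double bond. The product has a new six-membered carbon ring, bridged across C1 and C9 by the furan oxygen. C1 now bears bromine, the oxygen, C6 and C7; C9 bears hydrogen, the oxygen, C4 and C2. The transition state is endo, with the amide carbonyl group s-cis to the C6-C4 double bond, and the reacting atoms form a ring of six atoms there. The two barriers are taken from the separated molecules; one level serves throughout, B3LYP-D3(BJ)/def2-SVP, for geometries and harmonic frequencies too; free energies are for ideal gases at 1 atm each, 298.15 K; in this class two molecules meet at the saddle point. A Gibbs free energy of activation adds to the electronic barrier the changes in zero-point energy, thermal enthalpy and, times minus the temperature, entropy. In electronic energy the barrier is 13.9 kcal/mol, in free energy 28.6 kcal/mol: this step's correction comes to +14.7 kcal/mol. +14.1 kcal/mol is the entropy term by itself: where two molecules moved and turned freely, one unit does so at the saddle point, and the rest has become vibration. 3,917 of this class's steps give a median correction of +15.0 kcal/mol; their middle four fifths span +14.2 kcal/mol to +15.8 kcal/mol; the step told here lies inside that range. For a further step of the class: its electronic barrier plus 15.0 kcal/mol, margin 0.8 kcal/mol: enough in at least four of five counted steps. Applied here the rule yields 28.9 kcal/mol, the calculation 28.6 kcal/mol; that leaves 0.3 kcal/mol, which is inside the margin.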